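One bond has to be made and one broken in `CC[C:8](=[O:3])/[C:9](OC(C)=O)=[C:4](/C)[O:5][C:7](C)=O>>CC/[C:8]([O:3][C:7](C)=O)=[C:9](\OC(C)=O)[C:4](C)=[O:5]`: O3-C7 forms and O5-C7 breaks. The step drawn here, read from left to right, is a 1,5-shift of an acyl group between the two oxygens of an enol ester of a 1,3-dicarbonyl compound.

Let us read the left side of the arrow slowly. C7 is the carbonyl carbon of an acetyl group, and it is bonded to O5. O5 is bonded to C4, which also carries a methyl group and has a double bond to C9. C9 carries an acetoxy group that stays in place on both sides of the arrow. Its other neighbour is C8, a ketone carbon with an ethyl group and with O3 as its carbonyl oxygen.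

Now the right side. C7 is bonded to O3, C8 still carries the ethyl group, and O5 is the carbonyl oxygen of a ketone at C4. So the ketone on the left carries the ethyl group and the ketone on the right carries the methyl group. The drawing also rearranges the chain between the two oxygens: C8-C9 rises to a double bond, C4-O5 rises to a double bond, O3-C8 drops to a single bond and C9-C4 drops to a single bond. The chain runs O3, C8, C9, C4, O5, and C7 is the one atom that changes its neighbour among them.

Some conventions go on the board now. Barriers are counted from the minimum at the reactant end of the path; unless something else is named they are given in electronic energy, in the gas phase, at B3LYP-D3(BJ)/def2-SVP. By bond order is meant the Wiberg bond order in the IAO basis, by charge the IAO charge.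

We keep our eyes on C7 and on its two oxygens, O3 and O5. In the calculation, 1% into the stretch of the path in which the bonds change, the electronic energy at B3LYP-D3(BJ)/def2-SVP in the gas phase stands at 2.3 kcal/mol above the minimum at the reactant end of the path; O3-C7 is 2.39 Å long (bond order 0.05), O5-C7 is 1.41 Å long (0.90).

Where does the transition state lie? The transition state lies at 51% of the stretch of the path in which the bonds change. Judged by how far the bond changes have come, the transition state is central. The path runs in one stage.

What do O3-C7 and O5-C7 look like at the saddle point? By the calculation, 51% into the stretch of the path in which the bonds change, the electronic energy at B3LYP-D3(BJ)/def2-SVP in the gas phase stands at 12.3 kcal/mol above the minimum at the reactant end of the path; O3-C7 is 1.76 Å long (bond order 0.45), O5-C7 is 1.75 Å long (0.47).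

How high is the barrier that C7 has to cross? The calculation gives a barrier in electronic energy above the minimum at the reactant end of the path at B3LYP-D3(BJ)/def2-SVP in the gas phase that comes to 12.3 kcal/mol. Beside it stands a barrier in electronic energy above the minimum at the reactant end of the path at ωB97M-V/def2-TZVP//B3LYP-D3(BJ)/def2-SVP in the gas phase that comes to 14.6 kcal/mol.

Past the saddle point, we look again at C7 with O3 and O5. On the computed path, 99% into the stretch of the path in which the bonds change, the electronic energy at B3LYP-D3(BJ)/def2-SVP in the gas phase stands at 1.6 kcal/mol above the minimum at the reactant end of the path; O3-C7 is 1.41 Å long (bond order 0.90), O5-C7 is 2.39 Å long (0.05). At 99% of that stretch the path is not yet at its end: the energy there lies 2.5 kcal/mol above the minimum at the product end of the path. For the whole step we have a reaction energy of -0.9 kcal/mol in electronic energy between the minima at the two ends of the path at B3LYP-D3(BJ)/def2-SVP in the gas phase.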